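`[CH2:7]=[N+:2]=[N-:1].CC(=O)N[C:5](C)=[CH2:8]`

What happens to the addition of diazomethane to an alkene when the acetamido group on C5 is exchanged for a nitro group?

Let us take it slowly and begin with the drawings. Diazomethane, `[CH2:7]=[N+:2]=[N-:1]`, adds across the double bond of `[CH2:8]=[C:5](C)NC(C)=O` in the one member and of `[CH2:8]=[C:5](C)[N+](=O)[O-]` in the other. In both alkenes C5 carries a methyl group and the varied group, while C8 is a bare methylene end. C7 of diazomethane closes onto C5 and N1 closes onto C8, so two new bonds form and a ring of five atoms results. C5-C8 drops to a single bond, and so does C7-N2. The varied group sits directly on C5, an atom that gains a bond.

From these structures the forecaster reasoned that diazomethane should act as a nucleophilic dipole. It reasoned that the acetamido group would make its alkene electron rich and poorly matched to that dipole. The nitro group should pull electron density out of the double bond and activate it. The forecaster thought that sending C7 to the nitro-bearing carbon would take back part of that activation without erasing it. It expected the nitro member to have the lower barrier, and it guessed a figure for the gap.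

Unless something else is named, an energy here is an electronic energy at ωB97M-V/def2-TZVP on geometries from B3LYP-D3(BJ)/def2-SVP in the gas phase, and a barrier is counted from the separated molecules. The blind forecast that the nitro member would have the lower barrier holds: the barrier in electronic energy above the separated molecules at ωB97M-V/def2-TZVP//B3LYP-D3(BJ)/def2-SVP in the gas phase for the nitro member, 13.1 kcal/mol, is lower than that for the acetamido member, 17.9 kcal/mol. Now the size of the gap. The blind forecast of 4.0 kcal/mol for the gap by which the nitro member would lie below the other, both barriers taken in electronic energy above the separated molecules at ωB97M-V/def2-TZVP//B3LYP-D3(BJ)/def2-SVP in the gas phase, came out 0.8 kcal/mol too small, which counts as a hit. In the calculation, the barrier in electronic energy above the separated molecules at ωB97M-V/def2-TZVP//B3LYP-D3(BJ)/def2-SVP in the gas phase of the acetamido member lies 4.8 kcal/mol above that of the nitro member.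

Next, look inside the two transition states, where the reacting atoms form a ring of five atoms in each member. Bond orders are Wiberg bond orders in the IAO basis, at B3LYP-D3(BJ)/def2-SVP. The varied group stands on C5. The bond to ask about there is C7-C5, and its partner at the methylene end is N1-C8. The optimised acetamido structure shows C7-C5 at 2.22 Å and N1-C8 at 2.27 Å at the transition state of the acetamido member. The nitro structure shows C7-C5 at 2.25 Å and N1-C8 at 2.17 Å at the transition state of the nitro member. Set side by side, the two members are about the same in the C7-C5 distance, the mean share of their change in bond order that the two forming bonds have made and the synchronicity, all at the transition state. Now take the bond at C8 on its own. N1-C8 at the transition state of the nitro member, 2.17 Å, is shorter than that bond at the transition state of the acetamido member, 2.27 Å. Within the nitro member, at the transition state of the nitro member, N1-C8 and C7-C5 are about equally far along. As for the position on the path, the transition state is early in both members.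

There remains the place where the step ends, with the ring closed. In the calculation, the reaction energy in electronic energy between the separate, relaxed molecules of the two sides at ωB97M-V/def2-TZVP//B3LYP-D3(BJ)/def2-SVP in the gas phase for the acetamido member, -36.1 kcal/mol, is higher than that for the nitro member, -38.3 kcal/mol.

And does the N1-C8 distance at the transition state go along with the barrier?

In this pair the lower barrier in electronic energy above the separated molecules at ωB97M-V/def2-TZVP//B3LYP-D3(BJ)/def2-SVP in the gas phase goes with the shorter N1-C8 distance at the transition state.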